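The bonds to be made and broken are read from the reaction as drawn: `F[C:7]F.CN(C)C(=O)[C:8]1=[CH:3]CCC1>>CN(C)C(=O)[C@:8]12CCC[C@H:3]1[C:7]2(F)F`. As drawn, from left to right, this step is an addition of a singlet carbene to an alkene (cyclopropanation). C7-C8 and C7-C3 are the two new bonds, and C8-C3 drops to a single bond; as drawn, no bond breaks. The left side holds two molecules. One is difluorocarbene, `F[C:7]F`, whose carbon, C7, is bonded to two fluorine atoms and carries no formal charge. The other is `CN(C)C(=O)[C:8]1=[CH:3]CCC1`, a cyclopentene ring made up of C8, C3 and three methylene carbons, with the double bond between C8 and C3. C8 bears a dimethylamide group, attached through its carbonyl carbon, and C3 bears one hydrogen. The right side holds one bicyclic molecule, `CN(C)C(=O)[C@:8]12CCC[C@H:3]1[C:7]2(F)F`. In it, C7 has four bonds, to its two fluorine atoms, to C8 and to C3. C7, C8 and C3 make up a three-membered ring, which shares the edge between C8 and C3 with the five-membered ring. C8 has four carbon neighbours: the carbonyl carbon, a methylene carbon, C3 and C7. C3 has three carbon neighbours and its hydrogen. Both ring-fusion atoms, C8 and C3, are drawn with a defined configuration. Both levels are run on one set of geometries, from B3LYP-D3(BJ)/def2-SVP; the comparison is of electronic energies in the gas phase; reaction energies are differences between the separate, relaxed molecules of the two sides. For this step the calculation gives a reaction energy of -57.4 kcal/mol at B3LYP-D3(BJ)/def2-SVP and of -47.7 kcal/mol at B3LYP-D3(BJ)/def2-TZVP; that is a shift of +9.7 kcal/mol. For this class (153 counted steps), the median shift is +9.4 kcal/mol, with eight of ten between +8.7 kcal/mol and +10.1 kcal/mol; this step is among those counted and lies inside that span. Given a further step of the class, add 9.4 kcal/mol to the value at B3LYP-D3(BJ)/def2-SVP, and the result estimates that step's reaction energy at B3LYP-D3(BJ)/def2-TZVP, allowing 0.7 kcal/mol, as far as that span reaches from the median; the margin tells how well the one level can stand in for the other in this class, not how accurate either is. This step by the rule: -57.4 kcal/mol plus 9.4 kcal/mol comes to -48.0 kcal/mol; the value computed at B3LYP-D3(BJ)/def2-TZVP is -47.7 kcal/mol; the two values lie 0.3 kcal/mol apart, inside the margin; if the 9.4 kcal/mol is left out, the gap comes to 9.7 kcal/mol.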